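`[Au+:1]<-1(<-[C:2]2N(C=CN2C(C)C)C(C)C)<-[C:3](C)#[C:5]1c1c([NH:4]c2ncnn3c2c(c(C(OC)=O)c3)C)ccc(c1O)C`

A: Our organic partner is an aryl alkyne, held side-on by Au1 across C3-C5: `[Au+:1]<-1(<-[C:2]2N(C=CN2C(C)C)C(C)C)<-[C:3](C)#[C:5]1c1c([NH:4]c2ncnn3c2c(c(C(OC)=O)c3)C)ccc(c1O)C>>[Au:1](<-[C:2]1N(C(C)C)C=CN1C(C)C)[C:5]1c2c(O)c(ccc2[N@@H+:4]([C:3]=1C)c1ncnn2cc(C(OC)=O)c(c12)C)C`

B: C3 carries a methyl group, and C5 carries the benzene ring. On that ring, the carbons flanking the alkyne bear N4 and a hydroxy group, and a methyl group sits beside the hydroxy carbon.

A: N4 is a secondary amine. It bears a hydrogen, the benzene ring and a fused pyrrolotriazine, whose pyrrole part holds a methyl group and a methyl ester.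

B: The step is the attack of an ortho heteroatom on an aryl alkyne bound to gold.

A: As the drawing has it, C3-N4 forms while Au1-C3 breaks. At the start Au1 holds a diisopropyl imidazolylidene carbene.

B: OrbMol v2 (a neural network potential) provided coordinates and energies.

A: In the end drawing, N4 and C3 belong to an indole core, N4 is an ammonium centre with its hydrogen in place, and C5 sits on Au1 as a vinyl carbon.

B: The complex is a cation with one charge, taken without a counterion.

A: This is one step of the cycle, from a complex taken as already formed.

B: How far has the new ring come at the transition state, and how firmly does Au1 hold C3 by then?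

A: C3-N4 is 2.08 Å at the saddle point and 1.53 Å in the product form. At the transition state Au1-C3 stands at 2.85 Å; it is 2.23 Å in the reactant form and 3.04 Å in the product form.

B: What happens to the alkyne carbons on the way?

A: At the transition state C5-C3 is 1.28 Å; it is 1.23 Å in the reactant form and 1.33 Å in the product form.

B: And does Au1 slide onto C5 alone?

A: Au1-C5 is 2.23 Å in the reactant form, 2.08 Å at the transition state and 2.05 Å in the product form. The angle Au1-C5-C3 reads 114° at the saddle point, against 74° in the reactant form and 127° in the product form.

B: How does C2-Au1-C5 stand once the side-on hold has gone?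

A: The angle C2-Au1-C5 is 178° both at the transition state and in the product form.

B: And what does the step cost in energy?

A: OrbMol v2 imitates ωB97M-V/def2-TZVPD; a small network taught at that level on like steps corrected the electronic energies.

B: The electronic energies hold no zero-point energy.

A: Gas-phase electronic energy is meant, counted from the starting minimum.

B: This step has an activation barrier of 16.4 kcal/mol.

A: One initial conformer stands behind the barrier.

B: The second minimum sits 4.8 kcal/mol above the first, which leaves a barrier that comes to 11.6 kcal/mol for the way back.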